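Which groups sit on or next to the reacting atoms in `COC(=O)[C:6]([O:7][CH2:8][C:3]#[CH:9])=[CH2:5]>>COC(=O)[C:6](=[O:7])[CH2:5][CH:9]=[C:3]=[CH2:8]`? The methyl ester group stands on C6 on both sides, and on the left the ether chain ends in the alkyne carbon C9, which bears one hydrogen.

As drawn, from left to right, this step is a propargyl Claisen-type [3,3]-sigmatropic rearrangement to an allene.

What is each molecule? On the left, `[CH:9]#[C:3][CH2:8][O:7][C:6](=[CH2:5])C(=O)OC` is an ether: O7 links C6, which has a double bond to the methylene end C5, to the methylene C8, and C8 carries the alkyne C3-C9. On the right, `[CH2:8]=[C:3]=[CH:9][CH2:5][C:6](=[O:7])C(=O)OC` is an open chain: C6 is a ketone carbon beside the ester group, and the methylene C5 ties it to the allene C9, C3, C8, which ends in the methylene C8.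

Which bonds are new and which are gone? One bond forms and one breaks. C5-C9 forms, a new carbon-carbon bond between the two ends of the six-atom chain C5, C6, O7, C8, C3, C9. O7-C8 breaks.

Which bonds stay but change their drawn order? C6-O7 rises to a double bond, and C5-C6 drops to a single bond. C8-C3 rises to a double bond, and C3-C9 drops from a triple to a double bond.

What else stands on these six atoms? The ester group on C6 is the one substituent beyond hydrogen. Each side is one neutral molecule, of one and the same formula.

The two reaction energies told here are taken between the reactant and the product, each at its lowest located minimum, as the product side's energy less the reactant side's; the geometries, the harmonic frequencies and the energies all come from one level, B3LYP-D3(BJ)/def2-SVP in the gas phase; the class is one in which one molecule becomes another.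

A correction of -0.8 kcal/mol leads from this step's reaction energy of -23.5 kcal/mol in electronic energy to -24.3 kcal/mol with zero-point energy.

With the count of molecules unchanged no vibration is won from free motion or lost to it; each vibration holds zero-point energy even at absolute zero, and the correction comes from how stiff the vibrations are on either side.

Across all classes, over 14,077 computed steps in which one molecule becomes another (none larger than 26 non-hydrogen atoms), the middle one of the corrections is 0.0 kcal/mol; four in five stay between -0.9 kcal/mol and +1.8 kcal/mol; for any such step of a class not counted here the electronic reaction energy stands as the estimate; margin 1.8 kcal/mol.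

Set apart as this class, 197 counted steps show a median correction of -0.9 kcal/mol, with -1.2 kcal/mol to -0.3 kcal/mol for four in five; this step lies inside that range.

Knowing the class sharpens the estimate: take 0.9 kcal/mol off the electronic reaction energy of a further step to reach the one with zero-point energy, margin 0.6 kcal/mol, that range's farthest reach from its median; neither margin says how accurate a reaction energy is at this level: each measures the spread of the correction.

On this step the coarser rule adds nothing: -23.5 kcal/mol against -24.3 kcal/mol computed, 0.8 kcal/mol apart, inside the coarser rule's margin of 1.8 kcal/mol.

By the class's rule the estimate is -23.5 kcal/mol less 0.9 kcal/mol, or -24.4 kcal/mol: a gap of 0.1 kcal/mol to the computed -24.3 kcal/mol, inside that rule's margin of 0.6 kcal/mol; the nearer estimate is the class's.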